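Question: what does "the barrier" mean for the endo ring closure between `[CH2:8]=[CH:1]/[CH:2]=[CH:5]\Cl` and `O=C1[CH:6]=[CH:4]CO1`, and how high is it in each way of counting?

Read the structures as drawn. The four-carbon chain C5, C2, C1, C8 carries a chlorine atom on C5, while C8 is a plain methylene end. In the other molecule, a ring of five atoms, C6 stands next to the carbonyl carbon and C4 next to the ring methylene group. C8-C6 forms and C5-C4 forms, and the product is `O=C1OC[C@H]2[C@H](Cl)C=CC[C@@H]12`.

The forecaster reasoned that the chlorine would hamper the reacting end C5 and would give the chain no useful electronic help. It thought that a single ester-type carbonyl should help the other partner only moderately, so a barrier of middling height was expected. For the reaction energy, the forecaster argued that trading two pi bonds for two sigma bonds should pay well. It expected the fused ring junction and the lost conjugation of the chain to take some of that gain back.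

Now the energies, under one convention: what follows is electronic energy at ωB97M-V/def2-TZVP on geometries from B3LYP-D3(BJ)/def2-SVP in the gas phase wherever nothing else is named, with each barrier counted from the separated molecules. On the height of the saddle point, the blind forecast of 24.0 kcal/mol for the barrier in electronic energy above the separated molecules at ωB97M-V/def2-TZVP//B3LYP-D3(BJ)/def2-SVP in the gas phase was 0.9 kcal/mol too low, which counts as a hit. The blind forecast of -33.0 kcal/mol for the reaction energy in electronic energy between the separate, relaxed molecules of the two sides at ωB97M-V/def2-TZVP//B3LYP-D3(BJ)/def2-SVP in the gas phase was 11.2 kcal/mol too high.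

Next, the kind of energy. With vibrations included, going from electronic energy to electronic energy with zero-point energy at B3LYP-D3(BJ)/def2-SVP in the gas phase raises the barrier, counted from the separated molecules, by 1.8 kcal/mol. One step on, going from electronic energy to enthalpy at B3LYP-D3(BJ)/def2-SVP in the gas phase moves the barrier, counted from the separated molecules, by 0.9 kcal/mol, which counts as about the same. The thermal terms then lead to a barrier of 40.3 kcal/mol in free energy (harmonic, 1 atm) above the separated molecules at ωB97M-V/def2-TZVP//B3LYP-D3(BJ)/def2-SVP in the gas phase. In the treatment after Grimme, each vibration's entropy lies between that of a harmonic oscillator and that of a free rotor, closer to the rotor the softer the vibration, while zero-point energy and enthalpy stay harmonic. This treatment yields a barrier of 40.6 kcal/mol in free energy (low modes after Grimme, 1 atm) above the separated molecules at ωB97M-V/def2-TZVP//B3LYP-D3(BJ)/def2-SVP in the gas phase. Changing the standard state as well leaves a barrier of 38.7 kcal/mol in free energy (low modes after Grimme, 1 M) above the separated molecules at ωB97M-V/def2-TZVP//B3LYP-D3(BJ)/def2-SVP in the gas phase.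

Then the level of theory, on unchanged geometries: the barrier in electronic energy above the separated molecules in the gas phase, always with the saddle point and the minima on both sides as optimised at B3LYP-D3(BJ)/def2-SVP, comes to 17.7 kcal/mol at B3LYP-D3(BJ)/def2-SVP, 29.6 kcal/mol at B3LYP/6-31G(d), 20.8 kcal/mol at M06-2X/6-31G(d), 24.5 kcal/mol at M06-2X/def2-TZVP and 24.9 kcal/mol at ωB97M-V/def2-TZVP.

Finally the medium. For the polar solvent, going from the gas phase to the SMD (solvation model based on density) continuum model of acetonitrile at B3LYP-D3(BJ)/def2-SVP, in electronic energy, moves the barrier, counted from the separated molecules, by 0.9 kcal/mol, which counts as about the same. For the other solvent, going from the gas phase to the SMD (solvation model based on density) continuum model of toluene at B3LYP-D3(BJ)/def2-SVP, in electronic energy, moves the barrier, counted from the separated molecules, by 0.9 kcal/mol, which counts as about the same.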